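`[Pd+:1](<-[OH:6][B-:2]1([c:3]2ccc(F)cc2)OCCO1)([c:5]1c(ccc(C(Nc2ccc(-c3c(c(sc3)C(=O)OC)OC)cc2)=O)n1)F)<-[P:4](C)(c1ccccc1)C`

A: One aryl group, the fluorophenyl ring at C3, is bound to B2, and the other, the fluoropyridyl ring at C5, is bound to Pd1.

`[Pd+:1](<-[OH:6][B-:2]1([c:3]2ccc(F)cc2)OCCO1)([c:5]1c(ccc(C(Nc2ccc(-c3c(c(sc3)C(=O)OC)OC)cc2)=O)n1)F)<-[P:4](C)(c1ccccc1)C>>[Pd:1](<-[OH:6][B:2]1OCCO1)([c:3]1ccc(cc1)F)(<-[P:4](C)(C)c1ccccc1)[c:5]1c(F)ccc(n1)C(=O)Nc1ccc(-c2csc(C(=O)OC)c2OC)cc1`

B: What happens here is the transmetalation of an aryl boronate to palladium. C3 leaves B2 for Pd1. Pd1 carries dimethylphenylphosphine through P4.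

A: And around boron?

B: B2 holds the two oxygens of the glycol ring and the hydroxyl O6, which also bonds to Pd1. At the start C3 is bound to B2 and already reaches the fourth site on Pd1.

A: The origin of both geometries and energies is OrbMol v2 (a neural network potential). What did the forecaster make of the drawing beforehand?

B: The forecaster read the start as a charge-separated contact pair, positive palladium against negative boron, and saw a strong drive for the aryl shift. The ipso carbon already sat near Pd1 and the site opposite P4 lay open, so little reorganisation seemed necessary, while the electron-poor fluoropyridyl ring made Pd1 more electrophilic. Against that, the forecaster weighed the para fluorine, which reduced the aryl's nucleophilicity, the strong donor P4 opposite the incoming carbon, and the strained ring of Pd1, O6, B2 and C3, and settled on a modest barrier, not a negligible one. The saddle point was pictured as early to middling, with the forming bond still well above its final length and boron only starting to flatten. For the product, the forecaster counted trigonal boron fed by its glycol oxygens, cancelled charges and a strong palladium-aryl bond in place of a weak contact, and despite some crowding between the two aryl groups called the step clearly exothermic.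

A: The potential approximates ωB97M-V with def2-TZVPD. The calculation follows the step through the outset, the top and the finish.

B: Numbers mean gas-phase electronic energy, measured from the starting form. The path includes a climb of 12.0 kcal/mol to the saddle point. A single initial conformer lies behind the barrier.

A: How did the barrier forecast fare?

B: The guess of 10.0 kcal/mol for the barrier came out 2.0 kcal/mol too low. The finish faces a barrier of 13.0 kcal/mol for the way back.

A: And the overall energy?

B: The second minimum sits 1.0 kcal/mol below the first. The forecast of -15.0 kcal/mol for the end minus the start came out 14.0 kcal/mol too low.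

A: What do the two reacting bonds do?

B: Pd1-C3 moves from 2.36 Å at the outset to 2.14 Å at the top and to 2.04 Å at the finish. The guess for the forming bond at the saddle point, 2.22 Å, was 0.08 Å too long. C3-B2 runs from 1.64 Å at the outset to 1.99 Å at the top. For the breaking bond at the saddle point the forecast stood at 1.85 Å, 0.14 Å too short.

A: And the atoms around them?

B: The sum of the three oxygen-boron-oxygen angles at B2 moves from 325° through 341° at the top to 360°. At the outset Pd1-O6 is 2.12 Å, at the top 2.15 Å. Pd1-P4 is 2.23 Å at the outset, 2.29 Å at the top and 2.36 Å at the finish.

A: How is Pd1 arranged?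

B: At the top the four atoms on Pd1 pair off, C3 across from P4 and O6 across from C5. At the top the angle P4-Pd1-C3 is 174°, at the finish 173°.

A: The remaining steps of the cycle were left out.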